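`COC(OC)S(=O)(=O)[N:9]=[S@:8](C)[CH2:6][CH3:3]`

Start with what sits around the sulfur. S8 carries a methyl group, an ethyl chain bound through C6 with C3 at its far end, and a double bond to N9. N9 in turn bears a sulfonyl group, and that sulfonyl sulfur carries a dimethoxymethyl group. H3 is one of the hydrogens on C3, the end of the ethyl chain away from the sulfur.

The reaction as drawn is `COC(OC)S(=O)(=O)[N:9]=[S@:8](C)[CH2:6][CH3:3]>>[CH2:3]=[CH2:6].COC(OC)S(=O)(=O)[NH:9][S:8]C`.

As drawn, from left to right, this step is a syn elimination of a sulfilimine over five centres, the nitrogen taking the beta hydrogen, giving an alkene and a sulfenamide.

H3-N9 forms, H3-C3 breaks and C6-S8 breaks, while C3-C6 gains double-bond character and S8-N9 drops to a single bond.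

The forecaster reasoned that the sulfonyl group would make N9 a weaker internal base, which should raise the barrier somewhat. It thought the C6-S8 bond would be rather weak and polar, which should favour its cleavage. The forecaster expected no extra driving force from conjugation in the new alkene. The forecaster argued that such eliminations would be driven by entropy rather than enthalpy, so it expected the step to be uphill on electronic energy alone.

Now for how high the step really stands. From here on, the level is ωB97M-V/def2-TZVP//B3LYP-D3(BJ)/def2-SVP in the gas phase and the energies are given in electronic energy, unless something else is named; a barrier is counted from the reactant at its lowest located minimum.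

The calculation finds a 36.6 kcal/mol barrier in electronic energy above the reactant at its lowest located minimum at ωB97M-V/def2-TZVP//B3LYP-D3(BJ)/def2-SVP in the gas phase.

The blind forecast of 29.0 kcal/mol for the barrier in electronic energy above the reactant at its lowest located minimum at ωB97M-V/def2-TZVP//B3LYP-D3(BJ)/def2-SVP in the gas phase lies 7.6 kcal/mol under the calculated value.

That one saddle point carries further figures.

On the geometries optimised at B3LYP-D3(BJ)/def2-SVP, the saddle point's and those of the minima on both sides, the barrier in electronic energy above the reactant at its lowest located minimum in the gas phase comes to 23.9 kcal/mol at B3LYP-D3(BJ)/def2-SVP, 27.0 kcal/mol at B3LYP-D3(BJ)/6-31G(d), 35.6 kcal/mol at ωB97X-D/def2-TZVP and 36.6 kcal/mol at ωB97M-V/def2-TZVP.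

The first comparison stays with one functional: set against B3LYP-D3(BJ)/def2-SVP, B3LYP-D3(BJ)/6-31G(d)//B3LYP-D3(BJ)/def2-SVP raises the barrier, counted from the reactant at its lowest located minimum, by 3.1 kcal/mol, both in electronic energy in the gas phase.

Next comes another functional with another basis set: set against B3LYP-D3(BJ)/def2-SVP, ωB97X-D/def2-TZVP//B3LYP-D3(BJ)/def2-SVP raises the barrier, counted from the reactant at its lowest located minimum, by 11.7 kcal/mol, both in electronic energy in the gas phase.

Where does the step lead? The path ends with a reaction energy in electronic energy between the minima at the two ends of the path at ωB97M-V/def2-TZVP//B3LYP-D3(BJ)/def2-SVP in the gas phase that comes to 4.3 kcal/mol.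

The geometry's own level has a reaction energy in electronic energy between the minima at the two ends of the path at B3LYP-D3(BJ)/def2-SVP in the gas phase that comes to -5.5 kcal/mol.

The separated products show a reaction energy in electronic energy between the separate, relaxed molecules of the two sides at ωB97M-V/def2-TZVP//B3LYP-D3(BJ)/def2-SVP in the gas phase that comes to 11.4 kcal/mol.

The blind forecast of 8.0 kcal/mol for the reaction energy in electronic energy between the separate, relaxed molecules of the two sides at ωB97M-V/def2-TZVP//B3LYP-D3(BJ)/def2-SVP in the gas phase lies 3.4 kcal/mol under the calculated value.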